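Two bonds have to be made in `CS[c:7]1o[cH:8][cH:3][cH:5]1.C/[CH:1]=[CH:2]/C=O>>CS[C@@:7]12O[C@@H:8]([CH:3]=[CH:5]1)[C@@H:2](C=O)[C@@H:1]2C`: C7-C1 and C8-C2, and the drawing marks none as broken outright. The step drawn here, read from left to right, is a Diels-Alder reaction. On the left stand two molecules. One is a substituted furan, a five-membered ring of one oxygen and four carbons, with the carbons in the sequence C7, C5, C3, C8 and the oxygen linking C8 back to C7. C7 carries the methylsulfanyl group and C8 a hydrogen. The other is crotonaldehyde, whose double bond C1-C2 is drawn trans: C1 carries a methyl group and a hydrogen, C2 a formyl group and a hydrogen. On the right stands a single bicyclic molecule. C1-C2 drops to a single bond. C7-C5 drops to a single bond, C3-C8 drops to a single bond, and C5-C3 rises to a double bond. A six-membered carbon ring now runs C7, C1, C2, C8, C3, C5, and the oxygen bridges C7 and C8 across it. The methyl group on C1 stands next to C7, which bears the methylsulfanyl group, and the formyl group on C2 stands next to C8. C7, C8, C1 and C2 are all drawn as stereocentres. The comparison is of electronic energies in the gas phase; reaction energies are differences between the separate, relaxed molecules of the two sides; the geometries come from B3LYP-D3(BJ)/def2-SVP and stay the same at both levels. This step's reaction energy is 3.7 kcal/mol at B3LYP/def2-SVP and -6.8 kcal/mol at B3LYP-D3(BJ)/def2-SVP: the reaction energy shifts by -10.5 kcal/mol; so the reaction energy changes sign with the level. Over 4,069 counted steps of this class, the shift has a median of -9.3 kcal/mol, eight of ten from -11.3 kcal/mol to -7.7 kcal/mol; among those counted, this step lies inside that span. For a further step in this class, take 9.3 kcal/mol off the value at B3LYP/def2-SVP, and the result estimates that step's reaction energy at B3LYP-D3(BJ)/def2-SVP, allowing 2.0 kcal/mol (how far that span reaches from its median); what the margin covers is the shift's spread among the counted steps, not the error of either level. Applied to this step, the rule turns 3.7 kcal/mol into -5.6 kcal/mol (less 9.3 kcal/mol), where B3LYP-D3(BJ)/def2-SVP gives -6.8 kcal/mol, a gap of 1.2 kcal/mol, inside the margin.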